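`COC(=O)C[C:7](=[CH2:3])[CH2:2][N+:1](C)(C)[O-:5]`

How far does swapping the group on C7 from (methoxycarbonyl)methyl to propanoyl change this rearrangement?

Start with the drawings. In `COC(=O)C[C:7](=[CH2:3])[CH2:2][N+:1](C)(C)[O-:5]` and in `CCC(=O)[C:7](=[CH2:3])[CH2:2][N+:1](C)(C)[O-:5]`, N1 carries two methyl groups and O5, with a positive formal charge on N1 and a negative one on O5. C2 links N1 to C7, and C3 is the methylene end of the double bond at C7. The group that varies stands on C7, next to both C2 and C3. In the (methoxycarbonyl)methyl member a methylene stands between C7 and the ester carbonyl; in the propanoyl member the ketone carbonyl is bonded directly to C7. The two reactions as drawn are `COC(=O)C[C:7](=[CH2:3])[CH2:2][N+:1](C)(C)[O-:5]>>COC(=O)C[C:7]([CH2:3][O:5][N:1](C)C)=[CH2:2]` and `CCC(=O)[C:7](=[CH2:3])[CH2:2][N+:1](C)(C)[O-:5]>>CCC(=O)[C:7]([CH2:3][O:5][N:1](C)C)=[CH2:2]`: C3-O5 forms, C2-N1 breaks, C7-C2 rises to a double bond and C3-C7 drops to a single bond.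

The forecaster reasoned that the methylene would insulate the ester from the double bond. It reasoned that the ketone on C7 would leave C3 electron-poor and that this should make the attack of O5 on C3 easier. The forecaster concluded that the propanoyl member would have the lower barrier and guessed a size for the gap.

Unless the sentence names something else, read every energy as electronic energy at ωB97M-V/def2-TZVP on geometries from B3LYP-D3(BJ)/def2-SVP in the gas phase and every barrier as measured from the reactant at its lowest located minimum. The blind forecast that the propanoyl member would have the lower barrier holds: the barrier in electronic energy above the reactant at its lowest located minimum at ωB97M-V/def2-TZVP//B3LYP-D3(BJ)/def2-SVP in the gas phase for the (methoxycarbonyl)methyl member, 24.8 kcal/mol, is higher than that for the propanoyl member, 17.3 kcal/mol. On the size of the gap, the blind forecast of 2.0 kcal/mol for the gap by which the propanoyl member would lie below the other, both barriers taken in electronic energy above the reactant at its lowest located minimum at ωB97M-V/def2-TZVP//B3LYP-D3(BJ)/def2-SVP in the gas phase, came out 5.5 kcal/mol too small. Stated from one member to the other, the barrier in electronic energy above the reactant at its lowest located minimum at ωB97M-V/def2-TZVP//B3LYP-D3(BJ)/def2-SVP in the gas phase of the (methoxycarbonyl)methyl member lies 7.5 kcal/mol above that of the propanoyl member.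

Now the transition states, one bond at a time. The bond to ask about to begin with is C3-O5, at the atom beside C7. C3-O5 at the transition state of the (methoxycarbonyl)methyl member, 2.18 Å, is longer than that bond at the transition state of the propanoyl member, 1.98 Å. For the progress of each bond, the bond orders are of Wiberg's kind, in the IAO basis, at B3LYP-D3(BJ)/def2-SVP. The share of its change in bond order that C3-O5 has made at the transition state of the (methoxycarbonyl)methyl member, 32%, is smaller than that at the transition state of the propanoyl member, 41%.

Then comes the bond that breaks, C2-N1, at the other atom beside C7. C2-N1 at the transition state of the (methoxycarbonyl)methyl member, 2.17 Å, is longer than that bond at the transition state of the propanoyl member, 1.96 Å, and the share of its change in bond order that C2-N1 has made at the transition state of the (methoxycarbonyl)methyl member, 60%, is larger than that at the transition state of the propanoyl member, 45%.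

Each member can also be read on its own. At the transition state of the propanoyl member, C2-N1 and C3-O5 are about equally far along, while at the transition state of the (methoxycarbonyl)methyl member, C3-O5 is less advanced than C2-N1. Along the path, the transition state is central in both members.

At the end of the step, the reaction energy in electronic energy between the reactant and the product, each at its lowest located minimum at ωB97M-V/def2-TZVP//B3LYP-D3(BJ)/def2-SVP in the gas phase for the propanoyl member, -10.6 kcal/mol, and that for the (methoxycarbonyl)methyl member, -11.0 kcal/mol, are about the same. A second look at the two barriers comes from the level that supplied the geometries: the barrier in electronic energy above the reactant at its lowest located minimum at B3LYP-D3(BJ)/def2-SVP in the gas phase for the (methoxycarbonyl)methyl member, 13.1 kcal/mol, is higher than that for the propanoyl member, 10.0 kcal/mol.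

Which way does the barrier go with the C3-O5 distance at the transition state?

In this pair the lower barrier in electronic energy above the reactant at its lowest located minimum at ωB97M-V/def2-TZVP//B3LYP-D3(BJ)/def2-SVP in the gas phase goes with the shorter C3-O5 distance at the transition state.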